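`Fc1ccccc1[C:2](=[CH2:1])[N-:3][N+:6]#[C:7]c1ccccc1>>Fc1ccccc1[C:2]1=[N:3][N:6]=[C:7](c2ccccc2)[CH2:1]1`

`FC(F)[C:2](=[CH2:1])[N-:3][N+:6]#[C:7]c1ccccc1>>FC(F)[C:2]1=[N:3][N:6]=[C:7](c2ccccc2)[CH2:1]1`

The pair shown is made of two reactions of a single class: from left to right as drawn, a 1,5-electrocyclisation of an N-vinyl nitrile imine each time.

The single change between the two structures is the group on C2: a 2-fluorophenyl group in the 2-fluorophenyl member, a difluoromethyl group in the difluoromethyl member. The left-hand side of each reaction is an open chain of five atoms, running C1, C2, N3, N6, C7. C1 is a terminal methylene carbon, N3 bears a negative formal charge and N6 a positive one. The right-hand side of each reaction is a neutral five-membered ring of three carbon atoms and two adjacent nitrogen atoms. For both members, the new bond on the right-hand side is C7-C1, and it closes the ring. No bond breaks. C2-C1 drops to a single bond, and N3-C2 rises to a double bond. C7-N6 is a triple bond on the left-hand side and a double bond on the right-hand side. The formal charges on N3 and N6 are gone, and C1 is now a ring methylene carbon between C2 and C7. The changed group stands on C2 on each side, and C2 is itself an atom whose bonds change: it is one end of both N3-C2 and C2-C1. C1, an end of the new bond, is the neighbour of C2, so the group stands next to that bond. In the 2-fluorophenyl member, the fluorine lies three bonds from C2, on the ring carbon neighbouring the point of attachment. In the difluoromethyl member, both fluorines lie two bonds from C2, on the carbon attached to it.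

Either member's reaction energy is a difference between the reactant and the product, each at its lowest located minimum: right-hand side less left-hand side; reaction energies are ranked with their signs, the more negative being the lower, and not ranked at 1.0 kcal/mol or less apart; the four reaction energies are computed at B3LYP-D3(BJ)/def2-SVP for the gas phase; reactants and products keep the structures optimised at B3LYP-D3(BJ)/def2-SVP, where their harmonic frequencies are computed as well; each free energy is that of ideal gases at 1 atm and 298.15 K.

In electronic energy, -43.9 kcal/mol is computed as the reaction energy of the 2-fluorophenyl member, -38.7 kcal/mol as that of the difluoromethyl member; the 2-fluorophenyl member's reaction energy is the lower of the two, by 5.2 kcal/mol.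

The 2-fluorophenyl member has a reaction energy of -40.0 kcal/mol in free energy, the difluoromethyl member one of -35.1 kcal/mol, so that the 2-fluorophenyl member lies 4.9 kcal/mol lower.

The difference, the difluoromethyl member's reaction energy less the 2-fluorophenyl member's, is itself a reaction energy: that of a formal exchange, the difluoromethyl member's reaction run forwards and the 2-fluorophenyl member's run backwards.

The step from electronic energy to free energy changes the reaction energy of the 2-fluorophenyl member by +3.9 kcal/mol and that of the difluoromethyl member by +3.6 kcal/mol; the difference was +5.2 kcal/mol and becomes +4.9 kcal/mol: a change of 0.3 kcal/mol.

In this class, where 86 pairs of 59 reactions are counted, 0.3 kcal/mol is the median size of a difference's change, 3.6 kcal/mol that of a reaction energy's shift; in eight pairs out of ten the change is 0.7 kcal/mol or less; a lower member can be named in electronic energy in 54 pairs: in free energy the same member is lower in 49, the other in none, and the call is too close in 5; that count includes this pair.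

In the case of one more pair from this class, take the difference in free energy to be its value in electronic energy: within 0.7 kcal/mol of that value eight times out of ten; in 49 of the 54 ranked pairs the lower member stays the same; one reaction energy alone shifts by 3.6 kcal/mol in the median, at least double the 0.3 kcal/mol of a difference; the accuracy of the harmonic treatment is not what these counts test.

The rule, applied to this pair, misses by 0.3 kcal/mol, within the 0.7 kcal/mol allowed; in electronic energy as in free energy, the lower reaction energy belongs to the 2-fluorophenyl member.

How often such an estimate holds was counted on some computed cases of the class; for further cases it may hold less often.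

B3LYP-D3(BJ)/def2-SVP puts the electronic reaction energies too high: on the same geometries ωB97M-V/def2-TZVP gives -54.5 kcal/mol for the 2-fluorophenyl member and -50.5 kcal/mol for the difluoromethyl member.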